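I start from the reaction as drawn: `C[CH-:1][NH+:8]=[CH2:4].C/[CH:3]=[CH:7]\O>>C[CH:3]1[CH:7](O)[CH2:4][NH:8][CH:1]1C`. C1-C3 forms. C7-C4 forms. Those are the two new bonds, and each joins carbon to carbon. C7-C3 and C4-N8 drop to single bonds: each is drawn double in the reactant and single in the product. C1-N8 is drawn single on both sides. I note that and move on.

Now the atoms, one molecule at a time. The first molecule, `[CH2:4]=[NH+:8][CH-:1]C`, has a chain of three reacting atoms: C1, N8 and C4. C1 carries one hydrogen, a methyl group and the formal minus charge. N8 carries one hydrogen and the formal plus charge. C4 is a methylene end, drawn with a double bond to the nitrogen. The second molecule, `C/[CH:3]=[CH:7]\O`, has two reacting atoms, C3 and C7, joined by the double bond. C3 carries a methyl group. C7 carries a hydroxyl group. Each of the two carries one hydrogen as well.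

So the ends of the chain go to the ends of the double bond: C1 to C3, C4 to C7. The product, `C[CH:1]1[NH:8][CH2:4][CH:7](O)[CH:3]1C`, holds a ring. The ring as drawn has five members, four carbons and one nitrogen. Walking round it, I read C1, C3, C7, C4, N8 and back to C1. C3 now has C1, C7 and its methyl group as neighbours. C7 has C3, C4 and the oxygen. C1 keeps its methyl group and N8 keeps its hydrogen. Both formal charges are gone, and the product is neutral as drawn.

Three questions stay open. I cannot read them off the drawings. Where on the path does the transition state lie? How high does the energy stand there? Do C1-C3 and C7-C4 change together, or one after the other?

I need two conventions now. For the energies, barriers are counted from the complex of the two partners; unless something else is named they are given in electronic energy, in the gas phase, at B3LYP-D3(BJ)/def2-SVP. For the bonds, charges are IAO charges and bond orders are Wiberg bond orders in the IAO basis.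

I go along the path from the reactant end. Two gaps are what I watch: the one between C1 and C3 and the one between C7 and C4. Beside each gap I want its bond order, and beside both the energy. 25% into the stretch of the path in which the bonds change, the electronic energy at B3LYP-D3(BJ)/def2-SVP in the gas phase stands at 10.6 kcal/mol above the complex of the two partners; C1-C3 is 2.58 Å long (bond order 0.14), C7-C4 is 2.62 Å long (0.15).

Next I look for the top of the profile. The transition state comes at 38% of the stretch of the path in which the bonds change. Judged by how far the bond changes have come, the transition state is early. That saddle point has a barrier of 11.6 kcal/mol in electronic energy above the complex of the two partners at B3LYP-D3(BJ)/def2-SVP in the gas phase. Beside it stands a barrier of 11.3 kcal/mol in electronic energy above the complex of the two partners at ωB97M-V/def2-TZVP//B3LYP-D3(BJ)/def2-SVP in the gas phase.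

Now the third question, the order of the two new bonds. Along the path C1-C3 and C7-C4 change together. C7-C4 and C1-C3 are about equally far along at the transition state.

I pick up the same two gaps once more, at a point behind the transition state, and I read the bond orders beside them. 49% into the stretch of the path in which the bonds change, the electronic energy at B3LYP-D3(BJ)/def2-SVP in the gas phase stands at 10.0 kcal/mol above the complex of the two partners; C1-C3 is 2.29 Å long (bond order 0.40), C7-C4 is 2.33 Å long (0.41). The point at 49% of that stretch is not the path's end: its energy stands 61.9 kcal/mol above the minimum at the product end of the path. The calculation gives a reaction energy in electronic energy between the minima at the two ends of the path at B3LYP-D3(BJ)/def2-SVP in the gas phase that comes to -51.9 kcal/mol. On the same geometries the more reliable ωB97M-V/def2-TZVP gives this step a reaction energy of -63.7 kcal/mol.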